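My organic partner is a thienyl dihydroquinolinone, held by no bond to the metal, and it stands beside a ruthenium complex: `c1csc(-c2ccc3c(n2)CCC[C:3]3=[O:1])c1.[RuH:5]<-1<-2<-3<-4<-56(<-[NH:4](C)CC[O]6)<-[c]6(C)[cH]1[c]2([cH]5[c]3(C)[cH]64)C>>c1csc(-c2ccc3c(n2)CCC[C@H:3]3[OH:1])c1.[Ru:5]1<-2<-3<-4<-5<-6(<-[c]7(C)[cH]6[c]2([cH]3[c]5([cH]74)C)C)[N:4](CC[O]1)C`. Its carbonyl is C3-O1, in a six-membered ring fused to a pyridine, and the pyridine carries the thiophene. OrbMol v2 (a neural network potential) supplied energies and coordinates. I turn to the metal now. At the start Ru5 bears mesitylene and an amino alkoxide. The ring ligand sits side-on, through all its ring carbons. N4 and the alkoxide oxygen end a two-carbon chain, and with Ru5 they make a five-membered ring. Ru5 holds H5, and N4 holds H4 and a methyl. The drawing shows a transfer of two hydrogens, one from ruthenium and one from nitrogen, to a carbonyl group. As drawn, C3-H5 and O1-H4 form, and Ru5-H5 and N4-H4 break. At the end, C3 is the carbon of a secondary alcohol, drawn with one defined configuration, and Ru5 keeps N4 and the alkoxide oxygen. The pyridine and the thiophene carry over unchanged. This is a single step of the cycle, from a complex treated as formed. The drawing leaves me some questions. Do the two molecules sit apart or together? How does the aromatic ring on C3 lie against the ring ligand? Does the hydride travel ahead of the proton? Is there a stop on the path between the two ends?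

At the start and at the end the two molecules form one complex. In the arrangement computed, the aromatic ring on C3 faces the ring ligand of Ru5. I take the forming bonds first. C3-H5 is 1.22 Å in the transition structure, and O1-H4 reads 1.35 Å at the saddle. Then I take the breaking bonds. At the saddle point Ru5-H5 stands at 1.97 Å, and at the transition state N4-H4 comes to 1.16 Å. Two angles follow, one for each moving hydrogen. At the saddle point the angle Ru5-H5-C3 comes to 153°, and at the transition state the angle N4-H4-O1 comes to 173°. I also check the carbonyl bond and the bond from metal to nitrogen. O1-C3 reads 1.33 Å at the saddle, and at the saddle point Ru5-N4 stands at 2.10 Å. The hydride still bridges metal and carbon at the transition state, nearer to carbon, while the proton is on the move. No bond lengths are given for the start and the end, as too few were checked.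

Now I want the energies. OrbMol v2 aims to copy ωB97M-V/def2-TZVPD; a small network taught at that level on similar steps corrected its electronic energies. The electronic energies include no zero-point energy, and a hydrogen moves in this step. The scale is gas-phase electronic energy, from the first minimum. I read a barrier that comes to 17.9 kcal/mol. The start is one located arrangement of the partners, in one conformer, which need not be the lowest. I also note 10.7 kcal/mol for the reverse step. The step ends 7.2 kcal/mol above its start. I come back to my last question. The path runs through to the alcohol, and it is less sure that no ion pair, with the hydride alone moved, lies on the way behind a saddle point of its own.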